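At the saddle point of this step, which carbon has the travelling hydrogen closer to it, the carbon it leaves or the carbon it reaches? Let us put the step on the board: `C[C:1]#[N+:6][C-:8](c1cccnc1)[CH:9]=[C:7](C)[CH3:2]>>C/[CH:1]=[N:6]/[C:8](c1cccnc1)=[CH:9]\[C:7](C)=[CH2:2]`. As drawn, from left to right, this step is a [1,6] shift of hydrogen from a methyl group, cis to the dipole on the far carbon of the vinyl group, to the nitrile carbon of a C-vinyl nitrile ylide, giving a 2-azatriene.

We begin by reading the left-hand structure along its chain. C1 carries a methyl group and is joined to N6 by a triple bond, and N6 bears the formal positive charge. C8 bears the formal negative charge and the pyridine ring, and it is linked to C9. C9 is joined to C7 by a double bond, and C7 holds two methyl groups. One of them is C2, and H2 is the hydrogen we follow.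

Now we compare the two sides. One bond forms, H2-C1, and one breaks, H2-C2. In the drawing, C2-C7 rises to a double bond, C7-C9 drops to a single bond, C9-C8 rises to a double bond, and C1-N6 drops to a double bond. N6-C8 is drawn single on both sides.

Three questions are now open. Where does H2 stand at the transition state? How far has each of its two bonds come? And what has happened along the chain? By bond order is meant the Wiberg bond order in the IAO basis, by charge the IAO charge.

We take the position of H2 to begin with. H2-C2 at the transition state, 1.31 Å, is shorter than H2-C1, 1.43 Å. For scale, the path starts from an H2-C2 distance of 1.11 Å at the reactant end of the path and ends with an H2-C1 distance of 1.11 Å at the product end of the path.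

Bond orders come next, and the saddle point carries an H2-C1 bond order of 0.40 at the transition state and an H2-C2 bond order of 0.53. How far is that along the way? H2-C1 has covered 43% of the way to its product bond order, and H2-C2 has covered 44% of the way to its product bond order. At the transition state, H2-C2 and H2-C1 are about equally far along, and the calculation has a synchronicity of 0.99 at the transition state. The two forming and breaking bonds have made 43% of their change in bond order on average at the transition state, and this is a central transition state. The path has a single stage.

What about the chain? Here the optimised structure has a C2-C7 bond order of 1.25 at the transition state, a C7-C9 bond order of 1.53 and a C9-C8 bond order of 1.26. Beside them stands an N6-C8 bond order of 1.34.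

Does the travelling hydrogen change its charge on the way up? We find H2 with a charge of 0.13 e at the reactant end of the path and H2 with a charge of 0.13 e at the transition state.

How high is the climb, and where does the step end? The setting, unless another is named: electronic energy, B3LYP-D3(BJ)/def2-SVP, the gas phase, with a barrier measured from the reactant at its lowest located minimum. The climb comes out as a barrier of 11.0 kcal/mol above the reactant at its lowest located minimum, in electronic energy at B3LYP-D3(BJ)/def2-SVP in the gas phase. The end of the step lies at a reaction energy of -18.5 kcal/mol between the reactant and the product, each at its lowest located minimum, in electronic energy at B3LYP-D3(BJ)/def2-SVP in the gas phase.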